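`COC(=O)O[C@H]1C[C@@H:2]2[N:6]=[N:5][C@@:8]1(C)[N:4]=[N:1]2`

The bonds C8-N4 and N1-C2 are those that have to break in `COC(=O)O[C@H]1C[C@@H:2]2[N:6]=[N:5][C@@:8]1(C)[N:4]=[N:1]2>>COC(=O)O[C@H]1C[CH:2]=[N:6][N:5]=[C:8]1C.[N:1]#[N:4]`. The step drawn here, read from left to right, is a retro-Diels-Alder loss of dinitrogen from the bicyclic adduct of an azine and an alkene. The reactant is a bicycle with two bridgehead carbons, C2 and C8, linked by three bridges of two atoms each. One bridge is the pair N5 and N6, joined by a double bond. A second is the pair N1 and N4, also joined by a double bond. The third consists of a methylene carbon on C2 and, on C8, a ring carbon that carries the methyl carbonate group through oxygen. C8 bears a methyl group, and C2 bears one hydrogen. Each ring made up of two of these bridges and the bridgeheads has six members. The product side holds two molecules. One is dinitrogen, `[N:1]#[N:4]`, in which N4-N1 rises to a triple bond. The other, `COC(=O)O[C@H]1C[CH:2]=[N:6][N:5]=[C:8]1C`, is a single six-membered ring. In it, C8-N5 rises to a double bond, C2-N6 rises to a double bond, and N6-N5 drops to a single bond. The product side has no connection between atoms that were unconnected in the reactant. Electronic energies in the gas phase are used throughout; only the level of the energy changes: the geometries are those of B3LYP-D3(BJ)/def2-SVP; by reaction energy is meant the difference between the separate, relaxed molecules of the two sides. For this step the calculation gives a reaction energy of -38.9 kcal/mol at B3LYP/def2-SVP and of -33.2 kcal/mol at B3LYP-D3(BJ)/def2-SVP: a shift of +5.7 kcal/mol. In this class, with 538 steps counted, shifts run from +4.8 kcal/mol to +5.9 kcal/mol in eight cases of ten, with a median of +5.4 kcal/mol; among those counted, this step lies inside that span. For a further step in this class, add 5.4 kcal/mol to the value at B3LYP/def2-SVP, and the result estimates its reaction energy at B3LYP-D3(BJ)/def2-SVP, usually to within 0.6 kcal/mol (how far the span above reaches from its median); such a margin covers the move from one level to the other and says nothing of the error left at the second. Worked on this step, -38.9 kcal/mol plus 5.4 kcal/mol makes -33.5 kcal/mol; the calculation at B3LYP-D3(BJ)/def2-SVP has -33.2 kcal/mol; the difference, 0.3 kcal/mol, is inside the margin.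

How often such an estimate holds was counted on some computed cases of the class; for further cases it may hold less often.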